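`O=S(c1n[nH]cn1)(C[C@@H]1C[C@@]2(C)[C@@](CC1)(CN[CH:8]C2)C)=O.O(C)C(=O)[CH:1]=[CH2:9]`

Question: how high is the barrier for joining C8 of the substrate to C9 of the methyl acrylate, and how long is that new bond at the transition state?

Answer: the step as drawn is `O=S(c1n[nH]cn1)(C[C@@H]1C[C@@]2(C)[C@@](CC1)(CN[CH:8]C2)C)=O.O(C)C(=O)[CH:1]=[CH2:9]>>C(OC)([CH:1][CH2:9][C@H:8]1C[C@]2(C)[C@@](CC[C@@H](C2)CS(c2nc[nH]n2)(=O)=O)(CN1)C)=O`.

The drawing shows an attack of a carbon radical on an alkene that carries an acceptor group.

The structures come first. One bond forms, C8-C9, and it joins the two molecules. In the substrate, C8 is the radical carbon; it bears one hydrogen and lies between a ring methylene and the ring nitrogen. In the methyl acrylate, C9 is the methylene end of the alkene, and C1 carries the ester group. The C9-C1 bond becomes a single bond in the product, where C1 is the radical carbon beside the ester group. The methylene bearing the sulfonyl group stands on the carbocyclic ring, which holds neither C8 nor the nitrogen.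

Two questions on geometry are open. How far apart are C8 and C9 in the transition state? How much has the C9-C1 bond changed there?

The computation shows C8-C9 at 2.26 Å at the saddle point, against C8-C9 measuring 1.57 Å at the end of the path. For the alkene bond, the optimised structures have a C9-C1 separation of 1.33 Å at the path's start, C9-C1 measuring 1.36 Å in the transition state and C9-C1 measuring 1.47 Å at the end of the path.

What does the step cost? As for energies, gas-phase free energy (low modes after Grimme, 298 K, 1 atm) is meant, measured from the partners' complex. A neural network potential named OrbMol v2 provided both geometries and energies. Joining C8 to C9 has a barrier of 5.4 kcal/mol. One conformer and arrangement of the partners was followed, and a lower one may exist.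

Where does the step come out? The computed balance is a reaction energy that comes to -9.2 kcal/mol from one end of the path to the other. The potential was built to copy ωB97M-V with def2-TZVPD.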